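What has to be made and broken in `CC(=O)[C:5]1=[C:7](Cl)[C:6](=O)[C:4](=[O:8])[N:2]1C>>CC(=O)/[C:5]([C:7](Cl)=[C:6]=O)=[N:2]\C.[C-:4]#[O+:8]`? Two bonds break, N2-C4 and C4-C6, and the drawing joins no new pair of atoms. The reactant is a five-membered ring. C4 leaves that ring with O8 attached, and nothing else goes with it. The ring is thereby opened into a chain. N2 and C5 stay bonded, and N2-C5 rises to a double bond. C6-C7 rises to a double bond as well, and C4-O8 to a triple bond, while C7-C5 drops to a single bond. The chlorine stays on C7, the acetyl group on C5 and the methyl group on N2.

As drawn, from left to right, this step is a loss of carbon monoxide from a pyrrole-2,3-dione to an imidoylketene.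

Several things are open. How high is the saddle point of this step? Does that figure stay put when the method for the energy changes and the structures do not? What do surroundings do to it? And what does the step cost from one end to the other?

A number means nothing until its terms are stated. Energies are given in electronic energy at ωB97M-V/def2-TZVP//B3LYP-D3(BJ)/def2-SVP in the gas phase and a barrier is counted from the reactant at its lowest located minimum, unless something else is named. The calculation finds a barrier of 46.5 kcal/mol above the reactant at its lowest located minimum, in electronic energy at ωB97M-V/def2-TZVP//B3LYP-D3(BJ)/def2-SVP in the gas phase.

A sceptic asks next what that figure is tied to. Here the structures stay fixed, and only the method for the energy is exchanged. With the saddle point and the minima on both sides kept as optimised at B3LYP-D3(BJ)/def2-SVP, the barrier in electronic energy above the reactant at its lowest located minimum in the gas phase comes to 50.8 kcal/mol at B3LYP-D3(BJ)/def2-SVP, 51.1 kcal/mol at M06-2X/6-31G(d), 56.2 kcal/mol at ωB97X-D/def2-SVP, 49.6 kcal/mol at ωB97X-D/def2-TZVP and 46.5 kcal/mol at ωB97M-V/def2-TZVP.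

Each alternative can also be read against the level that produced the geometries, which serves as the reference for this comparison. For the first alternative, going from B3LYP-D3(BJ)/def2-SVP to M06-2X/6-31G(d)//B3LYP-D3(BJ)/def2-SVP, in electronic energy in the gas phase, moves the barrier, counted from the reactant at its lowest located minimum, by 0.3 kcal/mol: the two values count as about the same. For the second, going from B3LYP-D3(BJ)/def2-SVP to ωB97X-D/def2-SVP//B3LYP-D3(BJ)/def2-SVP, in electronic energy in the gas phase, raises the barrier, counted from the reactant at its lowest located minimum, by 5.4 kcal/mol. For the third, going from B3LYP-D3(BJ)/def2-SVP to ωB97X-D/def2-TZVP//B3LYP-D3(BJ)/def2-SVP, in electronic energy in the gas phase, lowers the barrier, counted from the reactant at its lowest located minimum, by 1.2 kcal/mol.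

What happens to the barrier once a continuum surrounds the molecule? Two solvents are on hand, each in two models. With the first solvent, at B3LYP-D3(BJ)/def2-SVP, in electronic energy, a conductor-like polarizable continuum model of toluene in place of the gas phase raises the barrier, counted from the reactant at its lowest located minimum, by 1.8 kcal/mol. In its second model, at B3LYP-D3(BJ)/def2-SVP, in electronic energy, the SMD (solvation model based on density) continuum model of toluene in place of the gas phase raises the barrier, counted from the reactant at its lowest located minimum, by 3.5 kcal/mol. Turning to the other solvent, at B3LYP-D3(BJ)/def2-SVP, in electronic energy, a conductor-like polarizable continuum model of acetonitrile in place of the gas phase raises the barrier, counted from the reactant at its lowest located minimum, by 3.3 kcal/mol. In its second model, at B3LYP-D3(BJ)/def2-SVP, in electronic energy, the SMD (solvation model based on density) continuum model of acetonitrile in place of the gas phase raises the barrier, counted from the reactant at its lowest located minimum, by 5.1 kcal/mol.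

Where does the step lead?

The path closes with a reaction energy of 43.5 kcal/mol between the minima at the two ends of the path, in electronic energy at B3LYP-D3(BJ)/def2-SVP in the gas phase.

The step carries a reaction energy of 33.3 kcal/mol between the minima at the two ends of the path, in electronic energy at ωB97M-V/def2-TZVP//B3LYP-D3(BJ)/def2-SVP in the gas phase.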